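The groups on the reacting atoms can be read straight off the drawing, `C/[N:7]=[N+:3](\C)[N-:9]c1ccc(Br)cc1.Cl[C:1]#[CH:2]>>C[N:7]1[N:3](C)[N:9](c2ccc(Br)cc2)[CH:2]=[C:1]1Cl`. The molecule on the left is a chain of three nitrogens, N7, N3 and N9. N7, at one end, carries a methyl group and is double-bonded to N3. N3, in the middle, carries the second methyl group and the formal positive charge. N9, at the other end, carries the formal negative charge and a phenyl ring with a bromine para to that nitrogen. The two end atoms, N7 and N9, are the ones that react; each has one substituent, and the methyl-bearing N3 stands next to both. The other molecule is chloroacetylene, two carbons joined by a triple bond. C1 carries the chlorine and C2 carries a hydrogen. In this one step, N7 bonds to C1, the chlorine-bearing carbon, and N9 bonds to C2, the hydrogen-bearing carbon. In the same step, N7-N3 drops to a single bond and C1-C2 drops to a double bond. What is new in the product is a neutral ring of five atoms, three nitrogens and two carbons.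

A card (a summary in numbers, counted over reactions of one class) of this reaction's class rests on 46 reactions that we have computed ourselves; each is, as drawn, a 1,3-dipolar cycloaddition of an azimine to an alkyne; without exception they pair an azimine that bears methyl groups on its middle nitrogen and one end nitrogen and a group on the other, with a terminal alkyne; where a reaction has more than one path, the card counts the one that bonds the substituted carbon of the alkyne to the methyl-bearing end nitrogen of the dipole; each holds 15 to 19 non-hydrogen atoms in all. Electronic energies throughout, at ωB97M-V/def2-TZVP//B3LYP-D3(BJ)/def2-SVP in the gas phase; barriers are measured from the separated molecules. Half of the card's barriers lie under 13.3 kcal/mol, half over it; the middle eight tenths reach from 10.8 kcal/mol to 17.9 kcal/mol. As an estimate for a member left out, the median of the others has a mean absolute error of 2.4 kcal/mol; for 48% of the members it lies within two kcal/mol. This reaction's own estimate, made without it, is 13.3 kcal/mol. This reaction's own calculation finds a barrier of 12.8 kcal/mol. Of the card's barriers eight in ten fill a range, and this one lies inside it. The estimate stands 0.5 kcal/mol too high, which is smaller than the 2.4 kcal/mol that the card errs by on the mean. At the saddle point, N7-C1 measures 2.08 Å to 2.27 Å in eight of ten of the card's reactions, 2.13 Å by the card's estimate and 2.19 Å in the calculation; N9-C2 measures 2.05 Å to 2.25 Å in eight of ten of the card's reactions, 2.16 Å by the card's estimate and 2.19 Å in the calculation. The two forming bonds are equally long to within 0.03 Å, in the estimate and in the calculation.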